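`c1ccc([C:7]2=[CH:2][C:5](=[O:9])[C:4](=[O:8])[O:10]2)c(C2OCCO2)c1>>c1ccc([C:7]([CH:2]=[C:5]=[O:9])=[O:10])c(C2OCCO2)c1.[C-:4]#[O+:8]`

`CC(=O)Oc1ccccc1[C:7]1=[CH:2][C:5](=[O:9])[C:4](=[O:8])[O:10]1>>CC(=O)Oc1ccccc1[C:7]([CH:2]=[C:5]=[O:9])=[O:10].[C-:4]#[O+:8]`

Read from left to right, both reactions drawn here are of one class: each is a loss of carbon monoxide from a furan-2,3-dione to an alpha-oxoketene.

In the 1,3-dioxolan-2-yl member and the acetoxy member alike, the reacting part is the same five-membered ring, built from C7, C2, C5, C4 and O10. C7 and C2 are joined by a double bond, and C2 carries a hydrogen. C5 bears the ketone oxygen O9, C4 bears the carbonyl oxygen O8, and the ring oxygen O10 links C4 to C7. C7 also carries a benzene ring. In both members the bonds O10-C4 and C4-C5 break, and no bond forms between atoms that were unconnected in the reactant. That separates C4 with O8 from the rest of the molecule. The ring opens, O10-C7 rises to a double bond, C2-C7 drops to a single bond, C5-C2 rises to a double bond, and C4-O8 rises to a triple bond. The changed group stands on the benzene ring, on the carbon next to the one that bears C7. In the 1,3-dioxolan-2-yl member it is a saturated five-membered ring with two oxygens, attached through the carbon between them; in the acetoxy member it is an acetyl group attached through an oxygen. Neither group stands on an atom that gains or loses a bond, nor on a neighbour of one. The products of each member are carbon monoxide and an alpha-oxoketene, in which C7 carries the benzene ring and the ketone oxygen O10, and C2 is bonded to the ketene carbon C5, which bears O9.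

A barrier means, for both members, the height above the reactant at its lowest located minimum; a gap is called only where it is larger than 1.0 kcal/mol; the kind of energy and the medium stay the same throughout: electronic energy, in the gas phase; the geometries come from B3LYP-D3(BJ)/def2-SVP for both levels.

At B3LYP-D3(BJ)/def2-SVP the barrier is 29.9 kcal/mol for the 1,3-dioxolan-2-yl member and 28.6 kcal/mol for the acetoxy member, a gap of 1.3 kcal/mol with the acetoxy member as the lower.

For the 1,3-dioxolan-2-yl member the barrier at B3LYP-D3(BJ)/def2-TZVP is 26.2 kcal/mol, for the acetoxy member it is 25.0 kcal/mol, a gap of 1.2 kcal/mol with the acetoxy member as the lower.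

Set against B3LYP-D3(BJ)/def2-SVP, B3LYP-D3(BJ)/def2-TZVP moves the 1,3-dioxolan-2-yl member's barrier by -3.7 kcal/mol and the acetoxy member's by -3.6 kcal/mol; with its sign, as the acetoxy member's barrier less the 1,3-dioxolan-2-yl member's, the gap reads -1.3 kcal/mol and then -1.2 kcal/mol: a move of 0.1 kcal/mol.

Across 345 counted pairs of 238 reactions in this class, by size, the median move is 3.4 kcal/mol for a barrier and 0.2 kcal/mol for a gap, and eight gaps of ten move by 0.7 kcal/mol or less; the order that is called at B3LYP-D3(BJ)/def2-SVP, in 196 pairs, stands at B3LYP-D3(BJ)/def2-TZVP in 179, is turned round in none and is too close to call in 17; this pair is among those counted.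

Where a further pair of the class comes in, take the gap at B3LYP-D3(BJ)/def2-SVP as the estimate of the gap at B3LYP-D3(BJ)/def2-TZVP, usually to within 0.7 kcal/mol; the barriers themselves move at least twice as far: 3.4 kcal/mol in the median against 0.2 kcal/mol; how true either level is lies outside these numbers.

This pair's gap moves by 0.1 kcal/mol, within the allowance of 0.7 kcal/mol; the acetoxy member has the lower barrier at B3LYP-D3(BJ)/def2-SVP and at B3LYP-D3(BJ)/def2-TZVP alike: the order holds.

How often such an estimate holds was counted on some computed cases of the class; for further cases it may hold less often.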